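Take the reaction as drawn, and keep your eye on the labelled atoms: `CC(=O)[C:3]#[N+:4][O-:2].FC(F)(F)[C:9]#[CH:7]>>CC(=O)[c:3]1[n:4][o:2][c:9](C(F)(F)F)[cH:7]1`. What sits on those atoms? Let us go round them one at a time. C3 carries an acetyl group: its carbonyl carbon is bonded straight to C3, and that carbonyl carbon holds a methyl group and a doubly bonded oxygen. C3 is also triple-bonded to N4. N4 bears a formal positive charge, and O2, bonded to N4, bears a formal negative charge. Now the partner. C7 and C9 are joined by a triple bond. C9 carries the trifluoromethyl group, three fluorines on one carbon, and C7 carries one hydrogen. So you have an acetyl group on C3, a trifluoromethyl group on C9 and a hydrogen on C7, while N4 and O2 carry no group at all.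

As drawn, from left to right, this step is a 1,3-dipolar cycloaddition of a nitrile oxide to an alkyne.

What has to happen to get from the left side to the right? Look at the right-hand side. Five atoms now stand in one ring, and you can walk round it: C3 is bonded to N4, N4 to O2, O2 to C9, C9 to C7, and C7 back to C3. Which of these links are new? Two bonds form, C3-C7 and O2-C9. The carbon end of the nitrile oxide is joined to the carbon that bears the hydrogen, and its oxygen end is joined to the carbon that bears the trifluoromethyl group. Does anything break? As drawn, no pair of atoms that was bonded on the left comes apart. C3-N4 drops to a double bond, and C7-C9 drops to a double bond. N4-O2 is drawn as a single bond on both sides, and the formal charges on N4 and O2 are gone from the product. Where do the groups end up? The acetyl group stays on C3, which now has N4 and C7 as its ring neighbours. The trifluoromethyl group stays on C9, which has O2 and C7 as its ring neighbours. C7 keeps its hydrogen and stands between C3 and C9. And between the two ends of the path? At the saddle point the reacting atoms form a ring of five atoms.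

How far a bond has come means the share that it has made of its change in Wiberg bond order between the path's two ends; energies are electronic, at B3LYP-D3(BJ)/def2-SVP, in the gas phase, counted from the complex of the two partners. The step has a barrier of 11.8 kcal/mol and a reaction energy of -78.9 kcal/mol. The saddle point in numbers: C3-C7 2.16 Å (bond order 0.26) and O2-C9 2.51 Å (bond order 0.15). 17%: so far, on the mean, the two forming bonds have come at the saddle point; over 118 steps of the class, computed alike, the median is 18%, and the middle eight tenths run from 16% to 20%: this step lies at the lower edge of that span. These steps split at their median reaction energy, -76.2 kcal/mol: the more downhill half has its saddle points at a median of 17%, the other half at 19%: in this class the bonds have come less far at the saddle points of the more downhill steps; this step is of the more downhill half. Three classes computed alike, in the order of their median reaction energies, each with that median and with the median of how far the bonds have come at its saddle points: this step's own class, 118 steps: -76.2 kcal/mol, 18%; 94 steps of the kind a six-electron ring closure of a dienylketene to a cyclohexa-2,4-dienone: -28.2 kcal/mol, 28%; 409 steps of the kind a retro-hetero-Diels-Alder loss of carbon dioxide from a 3,6-dihydro-2-pyranone to a diene: -0.4 kcal/mol, 53%.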